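`C1CC(CC[S@H+:5][SiH2-:4])C1`

A formally positive sulfur, S5, bonded directly to a formally negative silicon, Si4, stands at the end of the side chain in `C1CC(CC[S@H+:5][SiH2-:4])C1>>C1CC(CC[S:5][SiH3:4])C1`. The step drawn here, read from left to right, is a shift of a hydrogen from sulfur to silicon in the Lewis adduct of a silylene with a single thiol molecule, the second half of the insertion into the S-H bond, computed in the gas phase. In the reactant, S5 bears three substituents: Si4, the hydrogen H5 and a chain of two methylene groups. That chain ends at a carbon of a cyclobutane ring, a ring of four carbons. Si4 carries two hydrogens besides its bond to sulfur. The two formal charges cancel, and the molecule is neutral overall. H5 passes between these two neighbouring atoms, from S5 to Si4: the S5-H5 bond breaks and the Si4-H5 bond forms. What is new in the product `[SiH3:4][S:5]CCC1CCC1` is the Si4-H5 bond: Si4 now bears three hydrogens and S5, S5 bears Si4 and the chain, and both formal charges are gone. The two barriers are taken from the reactant at its lowest located minimum; one level serves throughout, B3LYP-D3(BJ)/def2-SVP, for geometries and harmonic frequencies too; free energies are for an ideal gas at 1 atm, 298.15 K; in this class one molecule passes through the saddle point. To reach a free energy of activation the electronic barrier is corrected for zero-point energy, for thermal enthalpy and, through minus the temperature times its change, for entropy. -1.9 kcal/mol: that is the correction of this step, whose barrier is 15.5 kcal/mol in electronic energy and 13.6 kcal/mol in free energy. With 141 of the class's steps counted the median correction is -2.2 kcal/mol; four in five range from -2.8 kcal/mol to -1.7 kcal/mol; the step told here lies inside that range. A margin of 0.6 kcal/mol around the electronic barrier less 2.2 kcal/mol took in at least four in five of these steps: keep it for a further step. Applied here the rule yields 13.3 kcal/mol, the calculation 13.6 kcal/mol; that leaves 0.3 kcal/mol, which is inside the margin.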